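A: Start with what is drawn. The reactant `N[C:4](=[O:3])/[C:6](O)=[CH:5]/N` is an open chain. C4 is a carbonyl carbon that carries O3 and an amino group. C6 next to it carries a hydroxyl group, and C5 at the end carries an amino group and a hydrogen.

B: And the product?

A: `N[C:4]1=[C:6](O)[C@H:5](N)[O:3]1` is a ring of four atoms: O3, C4, C6 and C5. C5-O3 forms. C6-C5 drops to a single bond, C4-C6 rises to a double bond, and C4-O3 drops to a single bond. C5 ends with four different neighbours, so it is a stereocentre.

B: What would one say from the structures alone?

A: The forecaster pictured the amino nitrogen on C5 pushing its lone pair through the chain toward O3. It reasoned that the closure would then be a collapse of separated charge into a sigma bond. The forecaster expected the ring closure to cost energy, since a small ring replaces the conjugated chain and a carbonyl double bond is given up. It inferred that the transition state should therefore look like the product. The barrier was expected to be high, though the forecaster thought the polarization would temper it. With a single new bond, it expected polarization and bond formation to go hand in hand, with no intermediate.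

B: Then walk the path. Conventions to begin with.

A: For the energies, what follows is electronic energy at B3LYP-D3(BJ)/def2-SVP in the gas phase wherever nothing else is named, with each barrier counted from the minimum at the reactant end of the path. For the bonds, the bond orders are of Wiberg's kind, in the IAO basis.

B: Where do O3 and C5 stand a quarter of the way in?

A: The calculation gives this much contact between them: at 26% of the stretch of the path in which the bonds change the electronic energy at B3LYP-D3(BJ)/def2-SVP in the gas phase is 45.0 kcal/mol above the minimum at the reactant end of the path, with C5-O3 at 2.19 Å (bond order 0.17).

B: How high is the top?

A: The calculation gives a barrier of 51.3 kcal/mol in electronic energy above the minimum at the reactant end of the path at B3LYP-D3(BJ)/def2-SVP in the gas phase. On the same geometries it gives a barrier of 49.3 kcal/mol in electronic energy above the minimum at the reactant end of the path at ωB97M-V/def2-TZVP//B3LYP-D3(BJ)/def2-SVP in the gas phase.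

B: And the estimate made from the structures?

A: On the height, the blind forecast of 36.0 kcal/mol for the barrier in electronic energy above the minimum at the reactant end of the path at B3LYP-D3(BJ)/def2-SVP in the gas phase came out 15.3 kcal/mol too low.

B: Where along the stretch is that top?

A: By the calculation, the transition state lies at 65% of the stretch of the path in which the bonds change. On its position, the blind forecast that the transition state would be late holds: judged by how far the bond changes have come, the transition state is late.

B: Look at the new bond at the far end of the stretch.

A: There the ring is closing on C5, and at 99% of the stretch of the path in which the bonds change the electronic energy at B3LYP-D3(BJ)/def2-SVP in the gas phase is 49.0 kcal/mol above the minimum at the reactant end of the path, with C5-O3 at 1.60 Å (bond order 0.72).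

B: Is there any pause between the changes on the way?

A: On the shape of the path, the blind forecast that the path would run in one stage holds: along the path the bonds change in one stage.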